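I read the groups around the reacting atoms: `[CH2:4]=[CH:3]COc1[c:6]c(/C=C/c2cc(/C=C/c3cc(O)c(N(C)C)cc3)nc(n2)OC)ccc1N(C)C>>O(c1nc(cc(n1)/C=C/c1cc(c(cc1)N(C)C)O)/C=C/c1[c:6]2[C@H:3]([CH2:4])COc2c(N(C)C)cc1)C`. C6 is a ring carbon with an open valence. On one side it has the ring carbon that bears the allyl ether oxygen. On the other side it has the ring carbon that bears the alkene link to the pyrimidine ring. C3 is the inner alkene carbon of the allyl group, and C4 is its terminal methylene. I count one new bond: C3-C6 forms. C4-C3 becomes a single bond. In the product C4 carries the open valence. As drawn, the step is a closure of a five-membered ring by an aryl radical at an allyl group.

What should the barrier be? The forecaster reasoned that an aryl sigma radical would be very reactive. It expected a strongly exergonic step with an early transition state. The forecaster thought the tether would hold the alkene close to the radical. It expected the lost rotational freedom to add something to the free energy barrier. The forecaster judged that an early transition state should leave the forming C3-C6 bond long.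

I begin with the alkene in the reactant, which has C4-C3 measuring 1.32 Å at the reactant end of the path. Now I turn to the saddle point. The optimised structure has C3-C6 at 2.31 Å in the transition structure, beside C4-C3 of length 1.35 Å at the saddle point. The guess of 2.32 Å for C3-C6 lay 0.01 Å too long. Next comes the product, with C3-C6 measuring 1.53 Å at the end of the path and C4-C3 measuring 1.48 Å at the product end.

Now I need the height. Numbers mean gas-phase free energy (298 K, 1 atm, Grimme's treatment of low modes), measured from the minimum at the start of the path. The energies and structures were taken from a neural network potential, OrbMol v2. This step has a barrier of 3.7 kcal/mol. The blind forecast of 6.0 kcal/mol for the barrier proved 2.3 kcal/mol too high. Where does the step land? The computation yields a -31.2 kcal/mol reaction energy, between the minima at either end. One initial conformer lies behind the barrier. The potential imitates ωB97M-V in def2-TZVPD.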